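Let us start with what hangs on the reacting atoms in `C/[CH:4]=[CH:2]/[N:3]=[C:6](/N)O`. C4 is an alkene carbon that carries a methyl group and a hydrogen. C2, its partner in the carbon-carbon double bond, is tied to N3. N3 is doubly bonded to C6, and C6 bears an amino group and a hydroxy group. So we have a chain of four atoms, C4, C2, N3, C6, with two double bonds drawn in it.

Now the product, `C[CH:4]1[C:6](N)(O)[N:3]=[CH:2]1`. The two ends of the chain are joined: C6-C4 forms, and a ring of four atoms closes. C2-C4 drops to a single bond, C2-N3 rises to a double bond, and C6-N3 drops to a single bond. C6 ends up with four single bonds, still holding its amino and hydroxy groups.

What would one say from the drawings alone? The forecaster reasoned that two conjugated double bonds are traded for one single bond in a small ring, so the closure should cost energy and the barrier should be large. It reasoned that the amino and hydroxy groups stabilise the open chain through conjugation that the closure would destroy. The forecaster concluded that a transition state on such a costly path should look like the ring, that is, late. It pictured one pericyclic motion, so the path should run in one stage.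

We now walk the path from the open chain toward the ring and keep our eyes on the distance between the chain ends. Two conventions come with us: what follows is electronic energy at B3LYP-D3(BJ)/def2-SVP in the gas phase wherever nothing else is named, with each barrier counted from the minimum at the reactant end of the path, and by bond order is meant the Wiberg bond order in the IAO basis, by charge the IAO charge.

Where do the chain ends stand on the way up to the top? The calculation gives a point there: at 24% of the stretch of the path in which the bonds change the electronic energy at B3LYP-D3(BJ)/def2-SVP in the gas phase is 49.3 kcal/mol above the minimum at the reactant end of the path, with C6-C4 at 2.20 Å (bond order 0.29).

How high is the top itself? The calculation gives a 51.7 kcal/mol barrier in electronic energy above the minimum at the reactant end of the path at B3LYP-D3(BJ)/def2-SVP in the gas phase. Beside it, on the same geometries, stands a 50.0 kcal/mol barrier in electronic energy above the minimum at the reactant end of the path at ωB97M-V/def2-TZVP//B3LYP-D3(BJ)/def2-SVP in the gas phase. On the height: the blind forecast of 45.0 kcal/mol for the barrier in electronic energy above the minimum at the reactant end of the path at B3LYP-D3(BJ)/def2-SVP in the gas phase lies 6.7 kcal/mol under the calculated value.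

Where on the path does that top sit? As the calculation has it, the transition state comes at 35% of the stretch of the path in which the bonds change. On the position: the blind forecast that the transition state would be late does not hold: judged by how far the bond changes have come, the transition state is central.

Next we look at the far end of the stretch, where the ring is drawn closed, and ask what the new bond looks like there. According to the calculation, at 99% of the stretch of the path in which the bonds change the electronic energy at B3LYP-D3(BJ)/def2-SVP in the gas phase is 35.3 kcal/mol above the minimum at the reactant end of the path, with C6-C4 at 1.66 Å (bond order 0.86).

One question is left: how do the four bond changes spread over the path? On the course of the path: the blind forecast that the path would run in one stage holds: along the path the bonds change in one stage.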